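Consider the step `C1[O+]=[C:1]([OH:8])[C@H]1[O-:6]>>C1O[C:1](=[O:8])[C@H]1[OH:6]`, in which a hydrogen changes its oxygen within one molecule. How high is the barrier above the reactant, and which of the two bonds to H8, O8-H8 or O6-H8, is further along at the transition state? Bond orders (Wiberg, IAO basis) and IAO charges are ours, at B3LYP-D3(BJ)/def2-SVP on the geometries of the data set of Grambow, Pattanaik and Green, as is any energy named at that level. The saddle point and the energies at B97-D3/def2-mSVP are that set's own: enthalpies in the gas phase, each side as the set optimised it. The set checked that the motion of the imaginary mode fits the bonds that change, and it reports no path followed down from the saddle point. In the set the step runs the other way round, from the side told here as the product; the barrier at the set's level is counted from the set's own energies of the saddle point and of the side told here as the reactant.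

The solution begins with the drawn structures. The reactant is a ring of four atoms, made of three carbons and one oxygen that bears a formal positive charge and is doubly bonded to C1. C1 also bears the hydroxyl group made of O8 and H8. The neighbouring ring carbon bears O6, drawn with a formal negative charge. In the product the charges are gone: O8 is a carbonyl oxygen on C1, the ring oxygen is singly bonded on both sides, and O6 holds the former H8 as a hydroxyl group. One bond, O8-H8, breaks; one bond, O6-H8, forms; C1-O8 rises to a double bond.

What kind of transition state does this ask for? The reacting atoms form a ring of five atoms: H8, O8, C1, the carbon that bears O6, and O6 itself.

Where does H8 stand at the saddle point? The optimised structure has lengths of 1.01 Å for O8-H8 and 2.10 Å for O6-H8 at the transition state. For reference, the reactant shows an O8-H8 distance of 0.99 Å in the reactant.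

How far has each bond come? In bond orders, O8-H8 stands at 9% of its change in bond order at the transition state, and O6-H8 stands at 8% of its change in bond order. On the two set side by side: O8-H8 and O6-H8 are about equally far along at the transition state. Accordingly, the transition state is early.

How high is the saddle point? The calculation finds a barrier of -0.3 kcal/mol above the reactant. What does the step release? The two sides differ by a -50.9 kcal/mol reaction energy. For the back reaction there is a reverse barrier above the product that comes to 50.6 kcal/mol.

The answer: a barrier of -0.3 kcal/mol above the reactant at B97-D3/def2-mSVP; O8-H8 and O6-H8 equally far along at the transition state.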